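The bonds to be made and changed carry their atom labels in the reaction `O=[C:1]=[CH:8]Cl.CC(C)OC[CH:9]=[O:6]>>CC(C)OC[C@H:9]1[C@@H:8](Cl)[C:1](=O)[O:6]1`. The step drawn here, read from left to right, is a [2+2] cycloaddition of a ketene with a carbonyl compound to a beta-lactone. On the left stand two molecules. Chloroketene is a cumulated chain in which C1 is doubly bonded both to its own oxygen and to C8, and C8 bears one chlorine and one hydrogen. The second molecule is an aldehyde: C9 is doubly bonded to O6 and bears one hydrogen and a methylene group, whose oxygen joins it as an ether to an isopropyl group. On the right stands one molecule, a beta-lactone with a four-membered ring of three carbons and one oxygen. C8-C9 forms, joining the chlorine-bearing ketene carbon to the aldehyde carbon. C1-O6 forms, joining the central ketene carbon to the aldehyde oxygen. C8-C1 drops to a single bond, and C9-O6 drops to a single bond. In the product, C8 carries chlorine, hydrogen, C1 and C9, while C9 carries hydrogen, the ether side chain, C8 and O6. Each of these two carbons has four different substituents, and the drawing fixes the configuration at both. The comparison is of electronic energies in the gas phase; a reaction energy is the difference between the separate, relaxed molecules of the two sides; the two levels differ in how the energy is computed, not in the structures: the geometries are those of B3LYP-D3(BJ)/def2-SVP. From M06-2X/def2-TZVP to ωB97M-V/def2-TZVP this step's reaction energy goes from -38.3 kcal/mol to -39.7 kcal/mol, a shift of -1.4 kcal/mol. For this class (383 counted steps), the shift has its median at -1.7 kcal/mol; -2.2 kcal/mol to -1.2 kcal/mol holds eight of ten; this step, one of those counted, lies inside that span. With a further step of this class in hand, its reaction energy at M06-2X/def2-TZVP less 1.7 kcal/mol stands for the one at ωB97M-V/def2-TZVP, with a margin of 0.5 kcal/mol, that span's farthest reach from its median; what the margin covers is the shift's spread among the counted steps, not the error of either level. On this step: -38.3 kcal/mol less 1.7 kcal/mol gives -40.0 kcal/mol, where ωB97M-V/def2-TZVP gives -39.7 kcal/mol, a gap of 0.3 kcal/mol, inside the margin.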